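In `[CH3:9][OH:5].C1CC([N:8]=[CH2:3])C1>>[CH2:9]=[O:5].C1CC([NH:8][CH3:3])C1`, H9-C9 and O5-H5 break and H9-C3 and H5-N8 form: H9 passes from carbon to carbon, H5 from oxygen to nitrogen. One reactant is methanol: C9 bears three hydrogens, H9 among them, and O5, which bears H5. The other reactant is an imine: C3 is a methylene end double-bonded to N8, and N8 bears a cyclobutane ring through one of its ring carbons. That ring carbon bears a single hydrogen and stands between two ring methylene groups; the four-membered ring has no other substituent. In the products, C9-O5 rises to a double bond, which makes methanol into formaldehyde, with two hydrogens left on C9 and none on O5. C3-N8 drops to a single bond: C3 is now a methyl group on N8, and N8, now bearing the former H5, is the nitrogen of a secondary amine. This reaction's class has a card (the numbers of one class's reactions, counted together), which rests on 54 reactions of our own computing; each is, as drawn, an uncatalysed transfer of two hydrogens from an alcohol to an imine; all of them pair an alkanol, a primary alcohol, or a secondary alcohol with a methyl group on the carbinol carbon, with an imine of formaldehyde, an N-methyl aldimine of another aldehyde or an imine of acetone; they have 7 to 11 non-hydrogen atoms in all. A barrier counts from the separated molecules; all energies are electronic, at ωB97M-V/def2-TZVP//B3LYP-D3(BJ)/def2-SVP in the gas phase. The card's barriers: median 29.4 kcal/mol; eight in ten from 28.1 kcal/mol to 31.3 kcal/mol. On its own members, one left out at a time, the card's estimate errs by 1.0 kcal/mol on the mean and stays within two kcal/mol for 85% of them. For this reaction, left out of the count, the card says 29.5 kcal/mol. Calculated, this reaction's barrier is 29.3 kcal/mol. Of the card's barriers eight in ten fill a range, and this one lies inside it. The estimate missed by 0.2 kcal/mol, too high; that is smaller than the card's mean error of 1.0 kcal/mol. At the saddle point, H9-C3 measures 1.51 Å to 1.54 Å in eight of ten of the card's reactions, 1.53 Å by the card's estimate and 1.54 Å in the calculation; H5-N8 measures 1.10 Å to 1.16 Å in eight of ten of the card's reactions, 1.14 Å by the card's estimate and 1.14 Å in the calculation; H9-C9 measures 1.26 Å to 1.29 Å in eight of ten of the card's reactions, 1.28 Å by the card's estimate and 1.27 Å in the calculation; O5-H5 measures 1.32 Å to 1.47 Å in eight of ten of the card's reactions, 1.37 Å by the card's estimate and 1.38 Å in the calculation.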